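`c1ccc(cc1)N(c1cc(F)c(cc1)Cl)C(=O)O[CH2:4][C@@H:2]1[CH2:3][CH2:6][C@@H:1]([CH2:8]OCC(=O)O)[CH2:7][CH2:5]1`

A carboxylic acid sits at the end of a short ether chain: C8 carries the ether oxygen, then comes a methylene, then the acid. A carbamate hangs from C4 through its oxygen, and its nitrogen holds a plain phenyl ring plus a phenyl ring with chlorine para and fluorine meta to that nitrogen. Both chains leave a saturated carbon ring at opposite corners, C1 and C2. Here is the molecule: `c1ccc(cc1)N(c1cc(F)c(cc1)Cl)C(=O)O[CH2:4][C@@H:2]1[CH2:3][CH2:6][C@@H:1]([CH2:8]OCC(=O)O)[CH2:7][CH2:5]1`.

The step is a cyclohexane ring leaving its chair. The atoms C1, C7, C5, C2, C3 and C6 do the folding; C7, C5, C3 and C6 are bare methylenes, and the chains ride along on C1 and C2. Behind the geometries and energies stands the neural network potential OrbMol v2. The drawing fixes the connections and stereocentres, and it leaves several things open. Which way do the chains point at the start? Where does the fold come to rest? How deep does the ring pucker along the way? What does the step cost, and does it carry through to the other chair?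

The chair is the one in which C8 on C1 is equatorial and C4 on C2 is equatorial. The ring starts as a chair and ends as a boat-like form. The total pucker of the ring is 0.57 Å in the chair, 0.58 Å in the transition structure and 0.73 Å in the boat-like form. Values are gas-phase electronic energy, measured from the starting form. The ring crosses a barrier of 9.8 kcal/mol. The path started from one initial conformer. The step ends 6.8 kcal/mol above its start. The ledger also carries a return barrier of 3.0 kcal/mol. The inverted chair lies beyond this step and was left out. Throughout, the acid chain and the carbamate chain stay attached at C1 and C2, with every bond of the drawing intact. The potential imitates ωB97M-V with def2-TZVPD.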